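`CO[B:1](OC)[CH2:6]/[CH:5]=[CH:2]/Cl.FC(F)[CH:7]=[O:9]`

The bonds to look for are C2-C7, B1-O9 and C6-B1, and all three are in this reaction: `CO[B:1](OC)[CH2:6]/[CH:5]=[CH:2]/Cl.FC(F)[CH:7]=[O:9]>>CO[B:1](OC)[O:9][C@H:7](C(F)F)[C@@H:2](Cl)[CH:5]=[CH2:6]`. Read from left to right, C2-C7 and B1-O9 are the two to make, and C6-B1 is the one to break. On the left stands the boron compound: B1 carries two methoxy groups and a three-carbon chain attached through C6, and the chain runs C6, C5, C2, with the double bond between C5 and C2 and a chlorine on C2. The aldehyde carries a difluoromethyl group on C7, and its double bond runs from C7 to O9. C2-C7 is the carbon-carbon bond a chemist wants from this reaction, and it joins the chlorine-bearing end of the chain to the aldehyde carbon. Note where it lands: the carbon that carries boron is C6, and the carbon that takes up the aldehyde is C2, at the other end of the chain. B1-O9 ties the aldehyde oxygen to boron, so B1 starts with two oxygens and a carbon and finishes with three oxygens. Along the chain, C5-C6 rises to a double bond and C2-C5 drops to a single bond, which leaves a vinyl group on C2 with C6 as its methylene end. O9-C7 drops to a single bond, and C7 finishes with a hydrogen, the difluoromethyl group, O9 and C2 on it. The chlorine stays on C2 and the two methoxy groups stay on B1. As drawn, the product has two stereocentres, C2 and C7, next to each other. All of these changes belong to the same step, so there is one saddle point to look at. There the reacting atoms B1, O9, C7, C2, C5 and C6 form a ring of six atoms, and the optimised structure is a boat.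

No structure was relaxed in a solvent: each number there rests on single points at the gas-phase geometries and is set against the gas phase; energies are electronic, at B3LYP-D3(BJ)/def2-SVP, the barrier counted from the complex of the two partners; 0.5 kcal/mol or less counts as about the same. The calculation gives a barrier of 15.6 kcal/mol in the gas phase. For acetonitrile, the conductor-like model lowers the barrier by 0.6 kcal/mol; SMD lowers it by 0.6 kcal/mol. For toluene, the conductor-like model lowers the barrier by 0.3 kcal/mol; SMD lowers it by 0.2 kcal/mol: both count as about the same as in the gas phase. Acetonitrile and toluene leave the barrier about where the other does, 0.3 kcal/mol apart, both in the conductor-like model. Charges are IAO charges. The labelled atoms, as drawn, are B1, C2, C5, C6, C7 and O9: C2-C7 and B1-O9 form, C6-B1 breaks, C5-C6 rises to a double bond, and C2-C5 and O9-C7 each drop to a single bond. Signs aside, the labelled atoms bear 0.22 e less charge at the transition state than at the reactant end of the path. In every 100 steps computed alike whose labelled atoms bear over 0.10 e less charge, signs aside, at the transition state, acetonitrile in the conductor-like model lowers the barrier in 31, raises it in 33 and leaves it about the same in 36: this step belongs to the 31 with the lower barrier; in SMD acetonitrile lowers this step's barrier.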